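`CCOC(=O)C[C@@:2]1([Cl:9])[N:6]=[N:1]1`

A chlorine atom, Cl9, and a methylene group that carries an ethyl ester sit on C2, the reacting carbon of `CCOC(=O)C[C@@:2]1([Cl:9])[N:6]=[N:1]1>>CCOC(=O)C[C:2][Cl:9].[N:6]#[N:1]`. As drawn, from left to right, this step is a loss of dinitrogen from a diazirine to a carbene.

What is the reactant built around? It holds a three-membered ring of C2, N6 and N1. N6 and N1 share a double bond, and each of them is joined to C2 by a single bond. Neither nitrogen bears a substituent outside the ring, and C2 carries no hydrogen.

Which bonds change? Two bonds break: C2-N6 and C2-N1. N6-N1 rises to a triple bond, and that pair of atoms makes up the dinitrogen molecule.

What does the other product look like? It is an open chain with C2 at its end. C2 now has two bonds, one to Cl9 and one to the methylene carbon, and the formula as drawn puts no formal charge on it. The ester carbonyl carbon stands next to that methylene carbon. The product side holds two molecules, and neither of them has a ring.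

The geometries are those optimised in the gas phase, and a solvent model enters by single-point energies on them; barriers are heights above the reactant at its lowest located minimum; every barrier here is an electronic energy at B3LYP-D3(BJ)/def2-SVP. From a conductor-like polarizable continuum model of acetonitrile to the SMD (solvation model based on density) continuum model of acetonitrile this step's barrier goes from 34.6 kcal/mol to 35.5 kcal/mol: a change of +0.9 kcal/mol. Across the 105 steps counted in this class, the barrier shifts by a median of +0.6 kcal/mol, in eight of ten steps by +0.1 kcal/mol to +1.0 kcal/mol; this step is one of the counted; it lies within that span. If a further step of this class is in question, its barrier in the conductor-like model of acetonitrile plus 0.6 kcal/mol stands for the one in the SMD model of acetonitrile, plus or minus 0.5 kcal/mol, the span's greatest distance from the median; the margin takes up the spread of the shift: how near a continuum model comes to a real solvent is another matter; with 0.5 kcal/mol of margin on 0.6 kcal/mol, eight cases of ten share the sign of the shift, while its size runs from +0.1 kcal/mol to +1.0 kcal/mol. Carried out on this step, the rule gives 34.6 kcal/mol plus 0.6 kcal/mol, that is 35.2 kcal/mol; in the SMD model of acetonitrile the calculation finds 35.5 kcal/mol; the two lie 0.3 kcal/mol apart, inside the margin; had nothing been added, 0.9 kcal/mol would lie between the two.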